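Let us start with what is drawn. The dipole `Cl[C:3]#[N+:1][O-:2]` carries a chlorine on C3, and O2 sits at the far end beyond N1 with a formal negative charge. The partner `O=C1C=C(Cl)C(=O)[CH:5]=[CH:9]1` is a six-membered ring with two carbonyl groups. C5 and C9 each bear a hydrogen, and each stands next to one of the carbonyl carbons. The ring chlorine sits on the other double bond, across the ring. C3-C9 forms and O2-C5 forms, so a new five-membered ring closes onto the six-membered one in `O=C1C=C(Cl)C(=O)[C@H:5]2[O:2][N:1]=[C:3](Cl)[C@@H:9]12`.

What would one say with no computer at hand? The forecaster reasoned that an alkene flanked by two carbonyl groups should have a low-lying empty orbital. It reasoned that the filled orbital of the dipole should pair well with it. The forecaster thought that the chlorine on the other double bond should not get in the way at C5 and C9. A barrier below that of an unactivated alkene was therefore expected. For the reaction energy, the forecaster argued that trading two pi bonds for two sigma bonds should release a great deal of energy. Some loss of conjugation in the dione ring was expected to take part of that back.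

Before any energy we fix our convention: barriers are counted from the separated molecules; unless something else is named they are given in electronic energy, in the gas phase, at ωB97M-V/def2-TZVP//B3LYP-D3(BJ)/def2-SVP. With that zero, our saddle point stands at a 6.0 kcal/mol barrier in electronic energy above the separated molecules at ωB97M-V/def2-TZVP//B3LYP-D3(BJ)/def2-SVP in the gas phase. The blind forecast of 11.0 kcal/mol for the barrier in electronic energy above the separated molecules at ωB97M-V/def2-TZVP//B3LYP-D3(BJ)/def2-SVP in the gas phase lies 5.0 kcal/mol over the calculated value. On the way from reactants to product: the blind forecast of -39.0 kcal/mol for the reaction energy in electronic energy between the separate, relaxed molecules of the two sides at ωB97M-V/def2-TZVP//B3LYP-D3(BJ)/def2-SVP in the gas phase lies 11.3 kcal/mol over the calculated value.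

Now we walk through the kinds of energy. Zero-point energy is the vibrational energy that a molecule keeps even in its lowest state. Adding it, going from electronic energy to electronic energy with zero-point energy at B3LYP-D3(BJ)/def2-SVP in the gas phase moves the barrier, counted from the separated molecules, by 0.7 kcal/mol, which counts as about the same. Next, going from electronic energy to enthalpy at B3LYP-D3(BJ)/def2-SVP in the gas phase moves the barrier, counted from the separated molecules, by 0.2 kcal/mol, which counts as about the same. Then comes the free energy: going from electronic energy to free energy (harmonic, 1 atm) at B3LYP-D3(BJ)/def2-SVP in the gas phase raises the barrier, counted from the separated molecules, by 14.9 kcal/mol. With the low modes treated differently and another standard state, we arrive at an 18.1 kcal/mol barrier in free energy (low modes after Grimme, 1 M) above the separated molecules at ωB97M-V/def2-TZVP//B3LYP-D3(BJ)/def2-SVP in the gas phase.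

Next we keep the geometries and change the level: on the geometries optimised at B3LYP-D3(BJ)/def2-SVP, the saddle point's and those of the minima on both sides, the barrier in electronic energy above the separated molecules in the gas phase comes to 1.0 kcal/mol at B3LYP-D3(BJ)/def2-SVP, -0.6 kcal/mol at B3LYP-D3(BJ)/6-31G(d), 1.3 kcal/mol at PBE0-D3(BJ)/def2-SVP and 6.0 kcal/mol at ωB97M-V/def2-TZVP. For the smaller basis, set against B3LYP-D3(BJ)/def2-SVP, B3LYP-D3(BJ)/6-31G(d)//B3LYP-D3(BJ)/def2-SVP lowers the barrier, counted from the separated molecules, by 1.6 kcal/mol, both in electronic energy in the gas phase. For the other functional, set against B3LYP-D3(BJ)/def2-SVP, PBE0-D3(BJ)/def2-SVP//B3LYP-D3(BJ)/def2-SVP moves the barrier, counted from the separated molecules, by 0.3 kcal/mol, which counts as about the same, both in electronic energy in the gas phase.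

The media come at the end. For acetonitrile, going from the gas phase to the SMD (solvation model based on density) continuum model of acetonitrile at B3LYP-D3(BJ)/def2-SVP, in electronic energy, moves the barrier, counted from the separated molecules, by 0.8 kcal/mol, which counts as about the same. For toluene, going from the gas phase to the SMD (solvation model based on density) continuum model of toluene at B3LYP-D3(BJ)/def2-SVP, in electronic energy, raises the barrier, counted from the separated molecules, by 1.2 kcal/mol.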